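`O=[C:9]1[O:2][CH2:1][CH:7]=[CH:6][C@@H:4]1c1ncco1`

Start with C4-C9 and C1-O2: which bonds are made and which are broken in `O=[C:9]1[O:2][CH2:1][CH:7]=[CH:6][C@@H:4]1c1ncco1>>O=[C:9]=[O:2].c1coc(/[CH:4]=[CH:6]/[CH:7]=[CH2:1])n1`? Both of these break, and no new bond joins atoms that stood apart in the reactant. The step drawn here, read from left to right, is a retro-hetero-Diels-Alder loss of carbon dioxide from a 3,6-dihydro-2-pyranone to a diene. What are you looking at on the left? You see a six-membered ring of C9, O2, C1, C7, C6 and C4. C9 is the carbonyl carbon of a cyclic ester, and O2 is the ring oxygen, bonded to the methylene carbon C1. C7 and C6 share the double bond of the ring. C4 carries one hydrogen, is a stereocentre, and bears an oxazole ring through that ring's carbon between nitrogen and oxygen. And on the right? C9 leaves with O2 and the carbonyl oxygen as carbon dioxide, and O2-C9 rises to a double bond. The other product is the open chain of C4, C6, C7 and C1, with the oxazole on C4. In that chain, C4-C6 rises to a double bond, C6-C7 drops to a single bond, and C7-C1 rises to a double bond. You see C4-C6 drawn trans, with the oxazole and C7 on opposite sides. The barriers told here are electronic energies, all at B3LYP-D3(BJ)/def2-SVP; a solvent model enters by single points alone, on the geometries optimised in the gas phase; each barrier stands above the reactant at its lowest located minimum. This step's barrier is 33.5 kcal/mol in a conductor-like polarizable continuum model of acetonitrile and 34.0 kcal/mol in the SMD (solvation model based on density) continuum model of acetonitrile; the shift with the change of model is +0.5 kcal/mol. Taking the 493 counted steps of the class together, the median of the shifts is +0.7 kcal/mol, and +0.3 kcal/mol to +1.1 kcal/mol is the span of eight in ten; this step belongs to those counted and lies within that span. Turning to a further step of this class, the class's rule gives that step's barrier in the SMD model of acetonitrile as the one in the conductor-like model of acetonitrile plus 0.7 kcal/mol, in most cases within 0.4 kcal/mol, the span's greatest distance from the median; no error of a continuum model is in that margin, only the spread of the shift; at 0.4 kcal/mol the margin is over half of the median's 0.7 kcal/mol: the rule says which way the barrier shifts rather than how far. Carried out on this step, the rule gives 33.5 kcal/mol plus 0.7 kcal/mol, that is 34.2 kcal/mol, while the SMD model of acetonitrile gives 34.0 kcal/mol; the gap, 0.2 kcal/mol, lies inside the margin; the barrier in the conductor-like model of acetonitrile, left as it is, lies 0.5 kcal/mol from the value computed in the SMD model of acetonitrile.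

How often such an estimate holds was counted on some computed cases of the class; for further cases it may hold less often.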